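A: Start with what the forecaster could see. It had the two drawn structures, `Oc1ccc([C:4]#[C:9][CH2:1][O:8][CH:3]=[CH2:6])cc1` going to `Oc1ccc([C:4]([CH2:6][CH:3]=[O:8])=[C:9]=[CH2:1])cc1`, the list of bonds that change, the level and the medium. It had no energy, no length and no bond order from the calculation.

B: Then read the structures for me.

A: The reactant is an ether. O8 links the methylene carbon C1 to the vinyl carbon C3, and C3 is doubly bonded to C6. C1 sits next to the triple bond between C9 and C4, and C4 bears the ring with the hydroxy group. C6-C4 forms and O8-C1 breaks. The product has an aldehyde at C3 and an allene running over C4, C9 and C1.

B: And the atoms that take part?

A: C6, C3, O8, C1, C9 and C4. At the transition state the reacting atoms form a ring of six atoms.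

B: What did the forecaster make of the barrier?

A: The forecaster reasoned from the range it thought typical of parent rearrangements of this family. It expected the triple bond to cost something extra, because that unit would have to bend toward the allene. It thought the aryl group on C4 would take a little of that cost away again.

B: And the look of the transition state?

A: The forecaster judged that the driving force would be large, since a carbonyl group would replace the vinyl ether. It expected both distances to be those typical of a cyclic array of this kind. Its guess for the position on the path was central.

B: Now the geometry. How long is the new bond at the saddle point?

A: The optimised structure has C6-C4 measuring 2.27 Å at the transition state, against C6-C4 measuring 1.52 Å at the product end of the path. The blind forecast of 2.20 Å for C6-C4 at the transition state is 0.07 Å shorter than the calculated value and counts as a hit.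

B: The ether bond?

A: It starts as O8-C1 measuring 1.42 Å at the reactant end of the path, and the saddle point shows O8-C1 measuring 1.89 Å at the transition state. On that distance, the forecast of 1.92 Å for O8-C1 is 0.03 Å longer than the calculated value and counts as a hit.

B: Lengths say only so much. What about bond orders?

A: A word on definitions: the bond orders are of Wiberg's kind, in the IAO basis and the charges are IAO charges, at B3LYP-D3(BJ)/def2-SVP. In these terms C6-C4 stands at 30% of its change in bond order at the transition state, and O8-C1 stands at 52% of its change in bond order.

B: So how do the two compare?

A: At the transition state, C6-C4 is less advanced than O8-C1. The calculation also yields a synchronicity of 0.74 at the transition state, and the path runs in one stage.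

B: Do the other four bonds of the array move as well?

A: They do; the saddle point has C3-O8 with a bond order of 1.39 at the transition state and C1-C9 with a bond order of 1.42. Beside them stand C6-C3 with a bond order of 1.51 and C9-C4 with a bond order of 2.33.

B: Where does that place the transition state on the path?

A: On average the two forming and breaking bonds stand at 41% of their change in bond order. As to the position, the blind forecast that the transition state would be central holds: the transition state is central.

B: Does charge shift on the oxygen?

A: O8 goes from O8 with a charge of -0.33 e at the reactant end of the path to O8 with a charge of -0.41 e at the transition state.

B: Then the energies. What is the convention?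

A: For all of them, the level is ωB97X-D/def2-TZVP//B3LYP-D3(BJ)/def2-SVP in the gas phase and the energies are given in enthalpy, unless something else is named; a barrier is counted from the reactant at its lowest located minimum. The step comes with a -21.1 kcal/mol reaction energy in enthalpy between the separate, relaxed molecules of the two sides at ωB97X-D/def2-TZVP//B3LYP-D3(BJ)/def2-SVP in the gas phase.

B: Does a surrounding medium touch the barrier?

A: Going from the gas phase to the SMD (solvation model based on density) continuum model of acetonitrile at B3LYP-D3(BJ)/def2-SVP, in electronic energy, moves the barrier, counted from the reactant at its lowest located minimum, by 0.3 kcal/mol, which counts as about the same. Going from the gas phase to the SMD (solvation model based on density) continuum model of toluene at B3LYP-D3(BJ)/def2-SVP, in electronic energy, moves the barrier, counted from the reactant at its lowest located minimum, by 0.1 kcal/mol, which counts as about the same.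

B: And the height of the barrier itself?

A: The climb out of the reactant is a barrier in enthalpy above the reactant at its lowest located minimum at ωB97X-D/def2-TZVP//B3LYP-D3(BJ)/def2-SVP in the gas phase that comes to 32.7 kcal/mol. The blind forecast of 29.0 kcal/mol for the barrier in enthalpy above the reactant at its lowest located minimum at ωB97X-D/def2-TZVP//B3LYP-D3(BJ)/def2-SVP in the gas phase lies 3.7 kcal/mol under the calculated value.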